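`C[C:5]#[N+:9][CH2-:2].C[C:1]#[C:4]c1cccc(Cl)c1>>C[C:5]1=[N:9][CH2:2][C:1](C)=[C:4]1c1cccc(Cl)c1`

`[CH:5]#[N+:9][CH2-:2].C[C:1]#[C:4]c1cccc(Cl)c1>>C[C:1]1=[C:4](c2cccc(Cl)c2)[CH:5]=[N:9][CH2:2]1`

The two reactions drawn here belong to one class: read from left to right, each is a 1,3-dipolar cycloaddition of a nitrile ylide to an alkyne.

The single change between the two structures stands on C5 of the nitrile ylide: the methyl member has a methyl group on that carbon, and the hydrogen member has a hydrogen atom there. In both members the ylide is a chain of three atoms, C5, N9 and C2, with C5 triply bonded to N9, which carries the formal positive charge, and C2 a methylene end with the formal negative charge. The alkyne partner is the same in the two reactions: C1 bears a methyl group, and C4 bears a benzene ring with a chlorine meta to the triple bond. Two bonds form, C5-C4 and C2-C1, and no bond breaks as drawn. C4-C1 drops to a double bond, and the carbon-nitrogen triple bond of the ylide becomes a double bond. The varied group sits directly on a reacting atom, the carbon that gains the bond to C4. Each product is a five-membered ring with one nitrogen in it. The ring atoms are C5, N9, C2, C1 and C4, in that order; C1 keeps its methyl group, C4 keeps the chlorophenyl ring, and C5 keeps the varied group.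

The geometries come from the gas phase for both media; the two barriers have one kind of zero: the separated molecules; a gap is called only where it is larger than 1.0 kcal/mol; all barriers here are electronic energies from one level, B3LYP-D3(BJ)/def2-SVP.

In the gas phase the calculation gives 5.8 kcal/mol for the methyl member and 9.3 kcal/mol for the hydrogen member: the two lie 3.5 kcal/mol apart, and the methyl member has the lower barrier.

In a conductor-like polarizable continuum model of acetonitrile the barrier is 7.6 kcal/mol for the methyl member and 11.0 kcal/mol for the hydrogen member; the gap is 3.4 kcal/mol, and the lower barrier is the methyl member's.

The change from the gas phase to the conductor-like model of acetonitrile moves the methyl member's barrier by +1.8 kcal/mol and the hydrogen member's by +1.7 kcal/mol: the gap (the hydrogen member's barrier less the methyl member's) goes from +3.5 kcal/mol to +3.4 kcal/mol and so moves by 0.1 kcal/mol.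

With 136 pairs of 153 reactions of this class counted, barriers move by 1.8 kcal/mol in the median, gaps by 0.5 kcal/mol, each taken without its sign; in eight of ten pairs the gap moves by 0.9 kcal/mol at most; counted over the 99 pairs whose gap is called in the gas phase: the same order in the conductor-like model of acetonitrile in 89, the other order in none, too close to call in 10; this pair is among those counted.

Where a further pair of the class comes in, take the gap in the gas phase as the estimate of the gap in the conductor-like model of acetonitrile, usually to within 0.9 kcal/mol; against a gap's 0.5 kcal/mol, a barrier's own median move is 1.8 kcal/mol: twice as much or more; these numbers leave aside how near the continuum model comes to the truth.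

Here the gap moves by 0.1 kcal/mol and so lies within the 0.9 kcal/mol that eight of ten keep; the pair's order holds: the methyl member has the lower barrier in the gas phase and in the conductor-like model of acetonitrile.

How often such an estimate holds was counted on some computed cases of the class; for further cases it may hold less often.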